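Notes to self on this step, reaction first: `Nc1c(c(nc(C(=O)NCc2ccc(S(=O)(C)=O)cc2)c1)OCC)/C=C/[C:9]#[CH:7].[N+:5](=[N-:6])=[N:2]C1CCCCC1>>O=S(c1ccc(cc1)CNC(=O)c1nc(OCC)c(/C=C/[c:9]2[n:6][n:5][n:2]([cH:7]2)C2CCCCC2)c(c1)N)(=O)C`.

On seeing these structures the forecaster thought that neither partner was strongly activated.

In kind, the step is a cycloaddition of an azide to a terminal alkyne that gives the 1,4-triazole.

C9 is the alkyne carbon on the vinyl group and C7 is the terminal one, with its hydrogen. N2 is the azide nitrogen that bears the cyclohexyl ring, N5 is the middle one and N6 is the far one. Two bonds form: C7-N2 and C9-N6.

The forecaster saw the structures, the changing bonds, the method and what was asked, and no number.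

It reasoned that the alkyne had no acceptor attached directly to it. The forecaster judged that the cyclohexyl azide would behave like an ordinary alkyl azide. The forecaster expected the main cost to be bending the azide and the alkyne out of linearity. That distortion should give a barrier close to that of simple alkyl azides with propyne-like alkynes. It reasoned that conjugation through the vinyl group to the aminopyridine ring should take something off, since some of that conjugation would be present in the reactant and the gain should stay modest. The forecaster assumed that dispersion contact between the cyclohexyl ring and the substrate should take a little more off.

For the distances, the forecaster reasoned that C7 carried only hydrogen and could approach closely. It also reasoned that N2 should carry the larger share of the azide's highest occupied orbital. C7-N2 was therefore expected to be somewhat more advanced. The forecaster expected C9-N6 to stay slightly longer because the conjugation of C9 with the vinyl group had to be retained.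

Now the calculation.

Both geometries and energies come from OrbMol v2 (a neural network potential). The potential was built to copy ωB97M-V with def2-TZVPD. A small network taught on similar steps at the potential's target DFT level corrected geometries and energies alike. From here on, the measure is gas-phase electronic energy, from the isolated molecules.

The height of this step comes out as a barrier of 19.4 kcal/mol. The blind guess of 18.0 kcal/mol for the barrier was 1.4 kcal/mol too low. The path was followed from one starting conformer.

For the overall energy of the step there is an energy of reaction of -75.1 kcal/mol between the isolated, relaxed molecules of both sides.

Next, the bonds themselves. Here GFN2-xTB supplied the Wiberg bond orders and the charges. Inside the alkyne and the azide, the transition state has a bond order of 2.51 for C7-C9 at the saddle point, a bond order of 1.46 for N2-N5 and a bond order of 2.09 for N5-N6. Of the two new bonds, the same structure has a bond order of 0.28 for C7-N2 and a bond order of 0.23 for C9-N6.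

For reference, the product has C7-N2 at 1.35 Å at the end of the path and a C9-N6 distance of 1.36 Å at the product end of the path.

Back at the transition state, the optimised structure shows C7-N2 of length 2.07 Å at the transition state. The forecast of 2.12 Å for C7-N2 proved 0.05 Å too long.

The other new bond stands at a C9-N6 distance of 2.23 Å at the transition state. The guess of 2.22 Å for C9-N6 proved 0.01 Å too short.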